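Start with the bonds: in `C[O:7][C:8][O:3]C.C[SiH3:4]>>C[O:7][C@@H:8]([O:3]C)[SiH2:4]C`, C8-Si4 forms, C8-H4 forms and Si4-H4 breaks. As drawn, from left to right, this step is an insertion of a singlet carbene into the Si-H bond of a hydrosilane.

What do you see at C8? On the left it has two neighbours, O7 and O3, each oxygen carrying a methyl group. On the right it has four neighbours: O7, O3, Si4 and H4. And what about Si4? It starts with a methyl group and three hydrogens, H4 among them, and on the right it keeps the methyl group and two hydrogens.

Where do the structures come from? The saddle point and the minima on both sides were optimised at B3LYP-D3(BJ)/def2-SVP, in gas phase. Every other level you meet in this case is a single point on those structures. That leaves you with open questions. How high is the barrier for this step, and how far does that number differ from level to level? What does the reaction energy come to at each level? What follows is electronic energy at B3LYP-D3(BJ)/def2-SVP in the gas phase wherever nothing else is named, with each barrier counted from the separated molecules.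

Take the shifts from the geometry's own level before any barrier. Three of the other levels carry the same functional name and differ in basis set, so you can read them as a row. What does the opening member of that row do? Going from B3LYP-D3(BJ)/def2-SVP to M06-2X/6-31G(d)//B3LYP-D3(BJ)/def2-SVP, in electronic energy in the gas phase, moves the barrier, counted from the separated molecules, by 0.5 kcal/mol, which counts as about the same. And the second member? Going from B3LYP-D3(BJ)/def2-SVP to M06-2X/def2-TZVP//B3LYP-D3(BJ)/def2-SVP, in electronic energy in the gas phase, raises the barrier, counted from the separated molecules, by 1.6 kcal/mol. And the third? Going from B3LYP-D3(BJ)/def2-SVP to M06-2X/6-311+G(d,p)//B3LYP-D3(BJ)/def2-SVP, in electronic energy in the gas phase, raises the barrier, counted from the separated molecules, by 3.3 kcal/mol.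

Two levels with other functional names remain. Here you take the pair in turn. Of those two, going from B3LYP-D3(BJ)/def2-SVP to ωB97X-D/def2-TZVP//B3LYP-D3(BJ)/def2-SVP, in electronic energy in the gas phase, raises the barrier, counted from the separated molecules, by 2.1 kcal/mol. Finally, going from B3LYP-D3(BJ)/def2-SVP to PBE0-D3(BJ)/def2-SVP//B3LYP-D3(BJ)/def2-SVP, in electronic energy in the gas phase, lowers the barrier, counted from the separated molecules, by 3.9 kcal/mol.

Now for the barriers themselves, in the same order, with the geometry's own level at the head. The calculation arrives at a 12.3 kcal/mol barrier in electronic energy above the separated molecules at B3LYP-D3(BJ)/def2-SVP in the gas phase. The row of three opens with a 12.8 kcal/mol barrier in electronic energy above the separated molecules at M06-2X/6-31G(d)//B3LYP-D3(BJ)/def2-SVP in the gas phase. Then comes a 14.0 kcal/mol barrier in electronic energy above the separated molecules at M06-2X/def2-TZVP//B3LYP-D3(BJ)/def2-SVP in the gas phase. The row closes with a 15.6 kcal/mol barrier in electronic energy above the separated molecules at M06-2X/6-311+G(d,p)//B3LYP-D3(BJ)/def2-SVP in the gas phase. The pair opens with a 14.5 kcal/mol barrier in electronic energy above the separated molecules at ωB97X-D/def2-TZVP//B3LYP-D3(BJ)/def2-SVP in the gas phase. It closes with an 8.4 kcal/mol barrier in electronic energy above the separated molecules at PBE0-D3(BJ)/def2-SVP//B3LYP-D3(BJ)/def2-SVP in the gas phase.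

Now the reaction energies, in that order once again. At the head stands a -42.7 kcal/mol reaction energy in electronic energy between the separate, relaxed molecules of the two sides at B3LYP-D3(BJ)/def2-SVP in the gas phase. The row of three carries a -44.5 kcal/mol reaction energy in electronic energy between the separate, relaxed molecules of the two sides at M06-2X/6-31G(d)//B3LYP-D3(BJ)/def2-SVP in the gas phase, then a -42.3 kcal/mol reaction energy in electronic energy between the separate, relaxed molecules of the two sides at M06-2X/def2-TZVP//B3LYP-D3(BJ)/def2-SVP in the gas phase, then a -42.8 kcal/mol reaction energy in electronic energy between the separate, relaxed molecules of the two sides at M06-2X/6-311+G(d,p)//B3LYP-D3(BJ)/def2-SVP in the gas phase. The pair carries a -41.1 kcal/mol reaction energy in electronic energy between the separate, relaxed molecules of the two sides at ωB97X-D/def2-TZVP//B3LYP-D3(BJ)/def2-SVP in the gas phase, then a -46.9 kcal/mol reaction energy in electronic energy between the separate, relaxed molecules of the two sides at PBE0-D3(BJ)/def2-SVP//B3LYP-D3(BJ)/def2-SVP in the gas phase.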